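The forecaster thought at once of a double hydrogen transfer around a ring. That much can be read off the drawings. The two starting molecules are `C[CH2:1][CH2:4]N` and `[CH2:3]=[C:9](N)O`, and partner A is `C[CH2:1][CH2:4]N`, which bears H1, C1, C4 and H4, and partner B is `[CH2:3]=[C:9](N)O`, which bears C3 and C9. H1 sits on C1 and H4 sits on C4, the carbon that carries the amino group. C9 carries both an amino and a hydroxy group, and C3 is the methylene end of the double bond. In the step, H1-C1 breaks and C9-H1 forms, H4-C4 breaks and C3-H4 forms. C4-C1 rises to a double bond, giving `C/C=C/N`, and C9-C3 drops to a single bond, giving `CC(N)O`. The six reacting atoms make up the ring at the saddle point.

The forecaster reasoned that the nitrogen next to C4 should loosen H4 and let it leave with hydride character. It thought that H1 would be an ordinary alkyl hydrogen, so that its loss should be the harder part. The forecaster judged the pairing with the other molecule to be a poor one: the hydride-like H4 would have to land on a C3 that it pictured as carrying negative charge. It also expected the two heteroatom groups on C9 to stabilise the starting alkene, and it expected the new enamine to return little of that. The barrier should therefore be high, though the forecaster thought the amino group at C4 would keep it under that of a plain alkane and alkene. The forecaster assumed that the reaction would be close to thermoneutral, so it expected a central transition state. The transfer of H1 was expected to trail somewhat, with C9-H1 still long and H1-C1 stretched.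

Now to the optimised saddle point, starting with the hydrogen that travels from C1 to C9. The new bond appears with a C9-H1 distance of 1.49 Å at the transition state, and the forecast of 1.45 Å for C9-H1 was 0.04 Å too short, which counts as a hit. The bond that H1 is leaving has an H1-C1 distance of 1.26 Å, against an H1-C1 distance of 1.10 Å at the reactant end of the path. On that length, the blind forecast of 1.35 Å for H1-C1 at the transition state was 0.09 Å too long, which counts as a hit. For the other hydrogen the structure has an H4-C4 distance of 1.50 Å and a C3-H4 distance of 1.29 Å.

How far along is each bond? A word on conventions: charges are IAO charges and bond orders are Wiberg bond orders in the IAO basis, at B3LYP-D3(BJ)/def2-SVP. For the H1 pair, C9-H1 has made 37% of its change in bond order at the transition state and H1-C1 has made 37% of its change in bond order. For the H4 pair, C3-H4 has made 61% of its change in bond order and H4-C4 has made 61% of its change in bond order. On average the four forming and breaking bonds stand at 49% of their change in bond order. As to where the saddle point lies on the path, the blind forecast that the transition state would be central holds: this is a central transition state.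

That leaves the height of the climb. Here energies are given in electronic energy at ωB97M-V/def2-TZVP//B3LYP-D3(BJ)/def2-SVP in the gas phase, unless something else is named, and a barrier is counted from the complex of the two partners. The two ends of the path are separated by a reaction energy of 2.2 kcal/mol in electronic energy between the minima at the two ends of the path at ωB97M-V/def2-TZVP//B3LYP-D3(BJ)/def2-SVP in the gas phase. The calculation puts the saddle point at a barrier of 68.7 kcal/mol in electronic energy above the complex of the two partners at ωB97M-V/def2-TZVP//B3LYP-D3(BJ)/def2-SVP in the gas phase. The blind forecast of 45.0 kcal/mol for the barrier in electronic energy above the complex of the two partners at ωB97M-V/def2-TZVP//B3LYP-D3(BJ)/def2-SVP in the gas phase was 23.7 kcal/mol too low.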